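Two bonds to settle in `C[C:1](=[CH2:2])[O:7][CH2:5]/[CH:4]=[CH:3]/F>>C[C:1]([CH2:2][C@@H:3](F)[CH:4]=[CH2:5])=[O:7]`: C2-C3 has to form and O7-C5 has to break. As drawn, from left to right, this step is a Claisen-type [3,3]-sigmatropic rearrangement of an allyl vinyl or allyl aryl ether, sulfide or amine.

The reactant, `[CH2:2]=[C:1](C)[O:7][CH2:5]/[CH:4]=[CH:3]/F`, is an open-chain ether, and O7 carries its two carbon arms. On one side of O7 sits C1, which bears a methyl group and is double-bonded to the terminal methylene carbon C2. On the other side sits the methylene carbon C5, joined to C4, and C4 is double-bonded to C3. C4 carries one hydrogen, and C3 carries one hydrogen and the fluorine. The C4-C3 double bond is drawn E, with the fluorine and C5 on opposite sides of it. Neither molecule has a ring as drawn. The reacting atoms are six: C1, C2, C3, C4, C5 and O7. At the saddle point these six form a ring, in a chair shape.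

Four bond orders change along with the two bonds named at the start. C2-C1 drops to a single bond, and C4-C3 drops to a single bond. C1-O7 rises to a double bond, and C5-C4 rises to a double bond. The methyl group stays on C1 and the fluorine stays on C3.

The product, `[CH2:5]=[CH:4][C@H:3](F)[CH2:2][C:1](C)=[O:7]`, is an open-chain methyl ketone with O7 as its carbonyl oxygen on C1. New in it is the methylene bridge C2 between C1 and C3. C3 is now a stereocentre, drawn in one configuration, and bears a new vinyl group made of C4 and C5.

Electronic energies in the gas phase, barriers from the reactant at its lowest located minimum; both levels on geometries from B3LYP-D3(BJ)/def2-SVP. 33.3 kcal/mol at M06-2X/def2-TZVP, 32.5 kcal/mol at ωB97M-V/def2-TZVP: this step's barrier moves by -0.8 kcal/mol between the two. Of its class 2,091 steps are computed alike: for them that move has a median of -1.1 kcal/mol, and eight of ten lie between -1.6 kcal/mol and -0.2 kcal/mol: this step lies inside that span. In eight of ten or more of these steps the class's median, added to the barrier at M06-2X/def2-TZVP, gave the barrier at ωB97M-V/def2-TZVP to within 0.9 kcal/mol: on a next step of the class computed alike allow for that much. Held against this step: the sum, 32.2 kcal/mol, lies 0.3 kcal/mol from the barrier at ωB97M-V/def2-TZVP, 32.5 kcal/mol: inside the allowance.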